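Take the step as drawn, `C[C:4](=[O:2])/[CH:3]=[C:1](/c1ccco1)[CH3:5]>>C/[C:4]([OH:2])=[CH:3]/[C:1](c1ccco1)=[CH2:5]`, and read the groups around the reacting atoms. C1 carries a furan ring and the methyl carbon C5, and C5 holds the hydrogen H5 that moves. C1 is double-bonded to C3, which bears one hydrogen and joins C1 to the carbonyl carbon C4. C4 holds O2 and a second methyl group.

The step drawn here, read from left to right, is a [1,5] sigmatropic shift of hydrogen from a methyl group, cis to the carbonyl group, to the oxygen of an enone or enal, giving a dienol.

Reading the two sides, the H5-C5 bond breaks and the H5-O2 bond forms. C5-C1 rises to a double bond and C3-C4 rises to a double bond, while C1-C3 drops to a single bond and C4-O2 drops to a single bond.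

The forecaster pictured the step as a ketone turning into its enol over two extra carbons. It reasoned that giving up a carbonyl double bond for a carbon-carbon double bond would cost energy. The extended conjugation of the dienol should pay back part of that cost, and the dienol should still lie above the enone. The furan ring on C1 was thought to stabilise both sides to a similar degree. The forecaster argued that the H5-C5 bond would be well broken before the H5-O2 bond was well formed. It expected the energy cost of the product to push the transition structure later and somewhat higher.

One saddle point can carry several correct numbers, and each depends on what is counted. To fix terms, unless something else is named, an energy here is an electronic energy at ωB97M-V/def2-TZVP on geometries from B3LYP-D3(BJ)/def2-SVP in the gas phase and a barrier is counted from the reactant at its lowest located minimum. The calculation puts the step at a barrier of 30.1 kcal/mol at ωB97M-V/def2-TZVP//B3LYP-D3(BJ)/def2-SVP in the gas phase, in electronic energy, above the reactant at its lowest located minimum. The blind forecast of 37.0 kcal/mol for the barrier in electronic energy above the reactant at its lowest located minimum at ωB97M-V/def2-TZVP//B3LYP-D3(BJ)/def2-SVP in the gas phase proved 6.9 kcal/mol too high.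

Now go through the kinds of energy, beginning from that bare electronic value. With zero-point energy the step shows a barrier of 27.3 kcal/mol at ωB97M-V/def2-TZVP//B3LYP-D3(BJ)/def2-SVP in the gas phase, in electronic energy with zero-point energy, above the reactant at its lowest located minimum. The enthalpy of activation is the difference in enthalpy between the saddle point and the reactant: the heat taken up in reaching the top at constant pressure, with vibrational energy counted in. The enthalpy count gives a barrier of 26.6 kcal/mol at ωB97M-V/def2-TZVP//B3LYP-D3(BJ)/def2-SVP in the gas phase, in enthalpy, above the reactant at its lowest located minimum. Free energy comes out as a barrier of 28.2 kcal/mol at ωB97M-V/def2-TZVP//B3LYP-D3(BJ)/def2-SVP in the gas phase, in free energy (harmonic, 1 atm), above the reactant at its lowest located minimum. A separate treatment of the low modes yields a barrier of 28.1 kcal/mol at ωB97M-V/def2-TZVP//B3LYP-D3(BJ)/def2-SVP in the gas phase, in free energy (low modes after Grimme, 1 atm), above the reactant at its lowest located minimum. A change of standard state yields a barrier of 28.2 kcal/mol at ωB97M-V/def2-TZVP//B3LYP-D3(BJ)/def2-SVP in the gas phase, in free energy (harmonic, 1 M), above the reactant at its lowest located minimum. The final free-energy count comes to a barrier of 28.1 kcal/mol at ωB97M-V/def2-TZVP//B3LYP-D3(BJ)/def2-SVP in the gas phase, in free energy (low modes after Grimme, 1 M), above the reactant at its lowest located minimum.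

Now hold the geometries fixed and change the method. Keeping the structures of the saddle point and of the minima on both sides as B3LYP-D3(BJ)/def2-SVP gave them, the barrier in electronic energy above the reactant at its lowest located minimum in the gas phase is 27.7 kcal/mol at B3LYP-D3(BJ)/def2-SVP, 31.2 kcal/mol at B3LYP-D3(BJ)/6-31G(d), 30.6 kcal/mol at ωB97X-D/6-311+G(d,p) and 30.1 kcal/mol at ωB97M-V/def2-TZVP. With B3LYP-D3(BJ)/def2-SVP as the reference, B3LYP-D3(BJ)/6-31G(d)//B3LYP-D3(BJ)/def2-SVP gives a barrier, counted from the reactant at its lowest located minimum, that is 3.5 kcal/mol higher, in electronic energy in the gas phase. Likewise, with B3LYP-D3(BJ)/def2-SVP as the reference, ωB97X-D/6-311+G(d,p)//B3LYP-D3(BJ)/def2-SVP gives a barrier, counted from the reactant at its lowest located minimum, that is 2.9 kcal/mol higher, in electronic energy in the gas phase.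

The last thing varied for the barrier is the medium. The barrier, counted from the reactant at its lowest located minimum, rises by 1.1 kcal/mol on the way from the gas phase into a conductor-like polarizable continuum model of acetonitrile, at B3LYP-D3(BJ)/def2-SVP, in electronic energy. Then, the barrier, counted from the reactant at its lowest located minimum, moves by 1.0 kcal/mol on the way from the gas phase into the SMD (solvation model based on density) continuum model of acetonitrile, at B3LYP-D3(BJ)/def2-SVP, in electronic energy: the two values count as about the same. For the other solvent, the barrier, counted from the reactant at its lowest located minimum, moves by 0.6 kcal/mol on the way from the gas phase into a conductor-like polarizable continuum model of toluene, at B3LYP-D3(BJ)/def2-SVP, in electronic energy: the two values count as about the same. Its second model tells the same way: the barrier, counted from the reactant at its lowest located minimum, moves by 0.6 kcal/mol on the way from the gas phase into the SMD (solvation model based on density) continuum model of toluene, at B3LYP-D3(BJ)/def2-SVP, in electronic energy: the two values count as about the same.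

That leaves where the step leads, the dienol. The geometry's own method finds a 13.8 kcal/mol reaction energy at B3LYP-D3(BJ)/def2-SVP in the gas phase, in electronic energy, between the minima at the two ends of the path. The step has a 12.4 kcal/mol reaction energy at ωB97M-V/def2-TZVP//B3LYP-D3(BJ)/def2-SVP in the gas phase, in electronic energy, between the minima at the two ends of the path. The step also shows a 13.6 kcal/mol reaction energy at ωB97M-V/def2-TZVP//B3LYP-D3(BJ)/def2-SVP in the gas phase, in electronic energy, between the reactant and the product, each at its lowest located minimum. The blind forecast of 11.0 kcal/mol for the reaction energy in electronic energy between the reactant and the product, each at its lowest located minimum at ωB97M-V/def2-TZVP//B3LYP-D3(BJ)/def2-SVP in the gas phase proved 2.6 kcal/mol too low.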